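Let us begin with what stays the same on both sides of the step: the methylpiperazine, the fused imidazole ring and the bromopyridyl amine all ride along on the arene untouched. We put the whole step on the board: `CN1CCN(c2cc3[nH]c(Nc4ccc(Br)cn4)nc3[c:1]([I:3])c2)CC1.[Cu:4]<-1(<-[n]2ccccc2-c2[n]1cccc2)[O:2]C>>[Cu:4]<-1([c:1]2c3c(cc(N4CCN(CC4)C)c2)[nH]c(n3)Nc2ccc(Br)cn2)([I:3])([O:2]C)<-[n]2ccccc2-c2[n]1cccc2`. What happens here is the cleavage of an aryl-halogen bond at a neutral copper complex, an oxidative addition. The ring carbon C1 carries the iodine I3 and sits next to the ring fusion. Behind the geometries and energies stands a neural network potential, OrbMol v2. In the starting complex Cu4 bears bipyridine and methoxide. The two drawn molecules make up one complex at the start. At the start the aryl halide lies beside the complex and is not bound to Cu4, so the barrier holds its whole approach. As the drawing has it, Cu4-C1 and Cu4-I3 form, and C1-I3 breaks. The complex was taken as a singlet throughout.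

The forecaster had the structures, the type of step, the method and a remark on the start, and no number. The forecaster read the start as an electron-rich copper centre, with the strongly donating methoxide O2 pushing electron density through Cu4 and the bipyridine offering a low-lying acceptor, yet it judged that copper gives up its filled shell reluctantly and expected a substantial barrier. It reasoned that the arene worked against the step, as the piperazine nitrogen and the fused aminoimidazole both fed electrons into the ring and left C1-I3 a poor acceptor. It also expected contacts between the methoxide and the acidic hydrogens of the substrate to steady the start and to be partly lost on the way to the saddle, which pushed its barrier up further. For the product the forecaster pictured a crowded copper carrying aryl, iodide, methoxide and both bipyridine nitrogens, and it judged that the new Cu4-C1 and Cu4-I3 bonds only partly repaid the broken C1-I3 bond and the lost contacts, leaving the step uphill. It reasoned that an uphill step placed the saddle late, with only a small barrier back from the product. The forecaster therefore pictured a late saddle with Cu4, C1 and I3 in a triangle, Cu4-C1 almost formed and C1-I3 well stretched.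

Now we go to the calculation itself. OrbMol v2 aims to copy ωB97M-V/def2-TZVPD; a small network trained at this level on like steps corrected the electronic energies. How much does the assembly pay to get from the start to the top? Numbers mean gas-phase electronic energy, measured from the starting minimum. We write down a climb of 20.4 kcal/mol to the saddle point. The barrier counts from one conformer and arrangement of the partners, and a lower one is not ruled out. The guess for the barrier, 27.0 kcal/mol, proved 6.6 kcal/mol too high. Next we ask what the finish costs. Counted from the start, the final form is 16.7 kcal/mol higher. On the end minus the start the forecaster named 12.0 kcal/mol, which is 4.7 kcal/mol too low. On the board we also note 3.7 kcal/mol for the reverse step.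

Where along the breaking bond does the top sit? C1-I3 stands at 2.48 Å at the top, against 2.08 Å at the outset and 3.06 Å at the finish. The forecast of 2.45 Å for C1-I3 in the transition structure lay 0.03 Å too short. Let us sketch the shape around the metal, following C1, I3 and O2 from the top onward. The angle C1-Cu4-I3 is 66° at the top and 87° at the finish, and the angle O2-Cu4-C1 goes from 94° at the top to 85° at the finish. Cu4-O2 is 1.96 Å at the top and 1.86 Å at the finish. We end with the forming bonds, and the iodine goes first. Cu4-I3 is 2.50 Å both at the top and at the finish. The aryl carbon comes last. Cu4-C1 runs from 1.99 Å at the top to 1.90 Å at the finish. For Cu4-C1 at the saddle point the forecast stood at 2.00 Å, 0.01 Å too long. Copper holds one nitrogen of the chelating ligand only loosely at the end of this step.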